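`C[n:9]1[n:7][n:8][c:4](-c2ccccc2-c2ccc(F)cc2)[n:6]1`

We have two bonds to deal with here, C4-N8 and N9-N7, both to be broken and none to be made, in `C[n:9]1[n:7][n:8][c:4](-c2ccccc2-c2ccc(F)cc2)[n:6]1>>C[N-:9][N+:6]#[C:4]c1ccccc1-c1ccc(F)cc1.[N:7]#[N:8]`. The step drawn here, read from left to right, is a loss of dinitrogen from a 2,5-disubstituted tetrazole to a nitrile imine.

Let us read the left side slowly. The ring is five-membered, with N9, N7, N8, C4 and N6 in turn around it. N9 carries the methyl group. C4 carries a phenyl ring, and that ring bears a fluorophenyl ring on the carbon next to the point of attachment.

Now the right side. N7 and N8 stand alone as `[N:7]#[N:8]`, joined by a triple bond. The other product, `C[N-:9][N+:6]#[C:4]c1ccccc1-c1ccc(F)cc1`, keeps the methyl group on N9 and the two aryl rings on C4. N9 is bonded to N6 and carries a negative formal charge, N6 carries a positive one, and N6 is joined to C4 by a triple bond. So cutting C4-N8 and N9-N7 takes N7 and N8 out of the ring as one unit, and what is left of the ring is the open chain of C4, N6 and N9.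

We have two things to ask, where the transition state stands and how high it is, and we take them as we reach them. To keep our numbers straight, unless something else is named, an energy here is an electronic energy at B3LYP-D3(BJ)/def2-SVP in the gas phase, and a barrier is counted from the minimum at the reactant end of the path. In the same spirit, bond orders are Wiberg bond orders in the IAO basis and charges are IAO charges.

We walk along the path with our eyes on the pairs N9, N7 and C4, N8: at 26% of the stretch of the path in which the bonds change the electronic energy at B3LYP-D3(BJ)/def2-SVP in the gas phase is 29.5 kcal/mol above the minimum at the reactant end of the path, with C4-N8 at 1.42 Å (bond order 1.10), N9-N7 at 1.83 Å (0.73). Where does the transition state lie along the breaking of N9-N7 and C4-N8? The transition state comes at 54% of the stretch of the path in which the bonds change. N9, N7, C4 and N8 are again the atoms to read: at 54% of the stretch of the path in which the bonds change the electronic energy at B3LYP-D3(BJ)/def2-SVP in the gas phase is 41.9 kcal/mol above the minimum at the reactant end of the path, with C4-N8 at 1.81 Å (bond order 0.52), N9-N7 at 2.13 Å (0.34).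

The point at 54% of that stretch is not the path's end: its energy stands 20.7 kcal/mol above the minimum at the product end of the path. The step as drawn has a 21.2 kcal/mol reaction energy in electronic energy between the minima at the two ends of the path at B3LYP-D3(BJ)/def2-SVP in the gas phase.

How far have the bond changes come at the transition state? Judged by how far the bond changes have come at the transition state, 68% on average (under 40% early, over 60% late), the transition state is late; the per cent of the stretch says where it lies on the way, which is another measure. Along the path the bonds change in one stage.

And how high is the barrier? The calculation finds a 41.9 kcal/mol barrier in electronic energy above the minimum at the reactant end of the path at B3LYP-D3(BJ)/def2-SVP in the gas phase. Right beside it stands a 50.4 kcal/mol barrier in electronic energy above the minimum at the reactant end of the path at ωB97M-V/def2-TZVP//B3LYP-D3(BJ)/def2-SVP in the gas phase.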